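On seeing the two structures the forecaster thought that this step would be a group transfer of the ene type, passing through a cyclic transition state. Partner A is `N=[C:3]=[N:1][NH:2]N`, which bears N1, N2, C3 and H2, and partner B is `[CH2:5]=[CH:6]C`, which bears C5 and C6. The drawing fixes the bookkeeping. C3 is the central carbon of partner A, doubly bonded to N1 and to a terminal nitrogen, and N2 carries H2 and an amino group. Partner B has a methyl group on C6 and a terminal methylene at C5. C6-C3 and C5-H2 form, and N2-H2 breaks. N1-N2 rises to a double bond, C3-N1 drops to a single bond, and C6-C5 drops to a single bond.

The forecaster judged that partner B was an ordinary unactivated alkene. It reasoned that partner A would offer no strong polar activation beyond its heteroatoms. The forecaster argued that a hydrogen on nitrogen would be harder to move than one on a weak carbon-hydrogen bond. Such partners should not give an easy transfer. The forecaster reasoned that the new carbon-carbon sigma bond, carbon-hydrogen bond and nitrogen-nitrogen pi bond should compensate for the bonds lost. It concluded that a moderately exothermic step should keep the barrier beneath that of a hydrocarbon ene reaction with no activation. For the geometry the forecaster assumed that transition states of this family would be roughly synchronous. It expected H2 to be in transit between N2 and C5, while C6-C3 should still be long. The forecaster concluded that bonds partly made and partly broken in a balanced way would give a central transition state.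

The calculation comes next, and the energies open it. Energies are given in electronic energy at ωB97M-V/def2-TZVP//B3LYP-D3(BJ)/def2-SVP in the gas phase, unless something else is named, and a barrier is counted from the separated molecules. How high is the climb? On the geometries optimised at B3LYP-D3(BJ)/def2-SVP, the saddle point's and those of the minima on both sides, the barrier in electronic energy above the separated molecules in the gas phase comes to 20.5 kcal/mol at B3LYP-D3(BJ)/def2-SVP, 30.9 kcal/mol at M06-2X/def2-TZVP and 31.4 kcal/mol at ωB97M-V/def2-TZVP. The blind forecast of 28.0 kcal/mol for the barrier in electronic energy above the separated molecules at ωB97M-V/def2-TZVP//B3LYP-D3(BJ)/def2-SVP in the gas phase was 3.4 kcal/mol too low.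

The saddle point carries a single imaginary frequency of 979i cm-1. Of the stretching of the three forming and breaking bonds in the imaginary mode, C5-H2 makes up 57%; of the stretching of the three forming and breaking bonds in the imaginary mode, N2-H2 makes up 39%. The carbon-carbon bond enters this motion as well: of the stretching of the three forming and breaking bonds in the imaginary mode, C6-C3 makes up 3%.

Now the distances. The optimised structure has C5-H2 at 1.45 Å at the transition state, set against C5-H2 at 1.10 Å at the product end of the path. The blind forecast of 1.48 Å for C5-H2 at the transition state was 0.03 Å too long, which counts as a hit. On the heavy-atom side, the structure has C6-C3 at 2.16 Å, set against C6-C3 at 1.52 Å at the product end of the path. The blind forecast of 2.15 Å for C6-C3 at the transition state was 0.01 Å too short, which counts as a hit. The third bond in play appears as N2-H2 at 1.02 Å at the reactant end of the path and as N2-H2 at 1.19 Å at the transition state.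

The separated partners have frontier orbitals that can be set side by side, with the HOMO of partner A at -6.0 eV at B3LYP-D3(BJ)/def2-SVP and the HOMO of partner B at -7.0 eV at B3LYP-D3(BJ)/def2-SVP. Their empty counterparts are the LUMO of partner A at 0.1 eV at B3LYP-D3(BJ)/def2-SVP and the LUMO of partner B at 0.4 eV at B3LYP-D3(BJ)/def2-SVP. The gap from the HOMO of partner B to the LUMO of partner A at B3LYP-D3(BJ)/def2-SVP, 7.1 eV, is larger than the gap from the HOMO of partner A to the LUMO of partner B at B3LYP-D3(BJ)/def2-SVP, 6.4 eV. Charges are IAO charges and bond orders are Wiberg bond orders in the IAO basis, at B3LYP-D3(BJ)/def2-SVP. As for the flow of charge between the two, partner A has given up 0.04 e of charge at the transition state, and partner B has taken up 0.04 e of charge at the transition state.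

Bond by bond, the optimised structure has a C5-H2 bond order of 0.34 at the transition state, a C6-C3 bond order of 0.36 and an N2-H2 bond order of 0.57. The other three changing bonds show an N1-N2 bond order of 1.27, a C3-N1 bond order of 1.54 and a C6-C5 bond order of 1.42.

How far have the bonds come? C5-H2 has covered 34% of the way to its product bond order; C6-C3 has covered 37% of the way to its product bond order. N2-H2 has covered 35% of the way to its product bond order, and at the transition state, N2-H2 and C5-H2 are about equally far along. On average the three forming and breaking bonds stand at 35% of their change in bond order at the transition state. The blind forecast that the transition state would be central does not hold: the transition state is early.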